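`CC(C)/[CH:7]=[S+:4]/[O-:2].C/[CH:9]=[CH:5]/c1ccoc1`

Five atoms make up the ring in which the bonds change: C7, S4 and O2 on one partner, C9 and C5 on the other. The reaction as drawn is `CC(C)/[CH:7]=[S+:4]/[O-:2].C/[CH:9]=[CH:5]/c1ccoc1>>CC(C)[C@H:7]1[S:4][O:2][C@H:5](c2ccoc2)[C@H:9]1C`. As drawn, from left to right, this step is a 1,3-dipolar cycloaddition of a sulfine (a thiocarbonyl oxide) to an alkene. In `CC(C)/[CH:7]=[S+:4]/[O-:2]` the carbon C7 carries an isopropyl group and one hydrogen and is double-bonded to S4; S4 bears the formal positive charge, and O2, bonded to S4, bears the formal negative charge. In `C/[CH:9]=[CH:5]/c1ccoc1` the double bond joins C9, which carries the methyl group, to C5, which carries a furan ring through the third position of that ring. The drawn product `CC(C)[C@H:7]1[S:4][O:2][C@H:5](c2ccoc2)[C@H:9]1C` has neither formal charge. Its new ring runs from C7 through S4, O2, C5 and C9 and back to C7, with the isopropyl group still on C7, the furan ring on C5 and the methyl group on C9. Two bonds form: C7-C9 joins the two carbon ends, and O2-C5 joins the oxygen to the carbon that bears the furan ring. In the drawing, C7-S4 drops to a single bond, and C9-C5 drops to a single bond. C7, C9 and C5 are stereocentres in the drawn product. The drawing leaves open where the transition state lies along the path, how high it stands and in what order the two new bonds change.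

What follows is electronic energy at B3LYP-D3(BJ)/def2-SVP in the gas phase wherever nothing else is named, with each barrier counted from the complex of the two partners. The transition state computed for this step is the endo one. Endo and exo go by the alkene's methyl group here, and not by its aryl group. The bond orders are of Wiberg's kind, in the IAO basis. Where on the path does the transition state lie? The transition state lies at 42% of the stretch of the path in which the bonds change. Judged by how far the bond changes have come, the transition state is early. The atoms to look at there are C7, C9, O2 and C5. At 42% of the stretch of the path in which the bonds change the electronic energy at B3LYP-D3(BJ)/def2-SVP in the gas phase is 18.0 kcal/mol above the complex of the two partners, with C7-C9 at 2.11 Å (bond order 0.46), O2-C5 at 2.35 Å (0.25). How high is the barrier at this saddle point? The calculation gives a barrier of 18.0 kcal/mol in electronic energy above the complex of the two partners at B3LYP-D3(BJ)/def2-SVP in the gas phase. Beside it stands a barrier of 26.0 kcal/mol in electronic energy above the complex of the two partners at ωB97M-V/def2-TZVP//B3LYP-D3(BJ)/def2-SVP in the gas phase. Which of the two new bonds has come further at the saddle point? C7-C9 is further along than O2-C5 at the transition state. Do the two bonds change together or one after the other? Along the path O2-C5 lags behind C7-C9. The path has a single stage. On the product side of the saddle point, the atoms to watch remain C7, C9, O2 and C5. At 73% of the stretch of the path in which the bonds change the electronic energy at B3LYP-D3(BJ)/def2-SVP in the gas phase is 2.9 kcal/mol above the complex of the two partners, with C7-C9 at 1.65 Å (bond order 0.90), O2-C5 at 2.02 Å (0.58). The point at 73% of that stretch is not the path's end: its energy stands 33.0 kcal/mol above the minimum at the product end of the path. In the calculation the step has a reaction energy of -30.1 kcal/mol in electronic energy between the minima at the two ends of the path at B3LYP-D3(BJ)/def2-SVP in the gas phase. The def2-SVP basis is too small for the bonds of oxidised sulfur. On the same geometries the more reliable ωB97M-V/def2-TZVP gives this step a reaction energy of -26.5 kcal/mol.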